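What sits on the atoms that react? The drawn structures can answer that much. In the nitrile `[CH3:10][C:5]#[N:9]`, C5 carries a triple bond to N9 and a single bond to the methyl carbon C10, which holds H10. In the alcohol `C[CH2:4][CH2:3][OH:7]`, O7 carries H7 and is bonded to C3; C3 is bonded to C4, and C4 bears a methyl group.

Which of these atoms end up bonded to each other? Two answers are told here, channel 2 and channel 1. Channel 2 is drawn as `C[C:5]#[N:9].C[CH2:4][CH2:3][OH:7]>>[O:7]=[CH2:3].C/[C:5](=[N:9]/[H])[CH2:4]C`. C4-C5 forms and H7-N9 forms, while C3-C4 breaks and O7-H7 breaks. C3-O7 rises to a double bond, and C5-N9 is a triple bond in the reactant and a double bond in the product. That product is an imine whose C5 bears the methyl group and C4. At the transition state the reacting atoms form a ring of six atoms.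

Channel 1 is drawn as `[CH3:10][C:5]#[N:9].C[CH2:4][CH2:3][OH:7]>>[O:7]=[CH2:3].C[CH3:4].[NH:9]=[C:5]=[CH2:10]`. Here C4-H10 forms and H7-N9 forms, while C10-H10, O7-H7 and C3-C4 break. C3-O7 rises to a double bond here too, and C10-C5 rises to a double bond. C5-N9 is again a triple bond in the reactant and a double bond in the product. Formaldehyde stands on both product sides; beside it, this channel has ethane, which holds C4 and H10, and the ketenimine `C=C=N`. At the transition state the reacting atoms form a ring of eight atoms.

What could be expected before any number is in? The forecaster reasoned that moving an alkyl group between two carbons would be costly. It thought that a hydrogen transfer would be easier than an alkyl transfer. The forecaster argued that two hydrogen transfers coordinated with a carbon-carbon cleavage in a large floppy ring should push the saddle point above the compact ring of channel 2. The forecaster expected that channel 2 would have the lower barrier, and it guessed a figure for the margin.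

Throughout, energies are given in electronic energy at B3LYP-D3/TZVP in the gas phase, unless something else is named, and a barrier is counted from the separate reactants, each as the data set optimised it on its own. The energies are the RGD1 data set's own, at B3LYP-D3/TZVP; the set assigned each saddle point to its reaction with a trained classifier and reports no path followed from any of them at a DFT level; bond orders and charges are ours, at B3LYP-D3(BJ)/def2-SVP on the data set's geometries. The blind forecast that channel 2 would have the lower barrier holds: the barrier in electronic energy at B3LYP-D3/TZVP in the gas phase (above the separate reactants, each as the data set optimised it on its own) on channel 1, 84.6 kcal/mol, is higher than that on channel 2, 75.5 kcal/mol. On the size of the gap: the blind forecast of 10.0 kcal/mol for the gap by which channel 2 would lie below the other, both barriers taken in electronic energy at B3LYP-D3/TZVP in the gas phase (above the separate reactants, each as the data set optimised it on its own), came out 0.9 kcal/mol too large, which counts as a hit.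

What may be read from the two barriers alone? The barrier in electronic energy at B3LYP-D3/TZVP in the gas phase (above the separate reactants, each as the data set optimised it on its own) of channel 2 lies 9.1 kcal/mol below that of channel 1. No winner is named among these channels: the data set holds further channels from this reactant that are not told here.

What do the two product sides come to? The reaction energy in electronic energy at B3LYP-D3/TZVP in the gas phase (between the molecules of the two sides, each as the data set optimised it on its own) on channel 2, 12.0 kcal/mol, is lower than that on channel 1, 39.2 kcal/mol.

That leaves the saddle points. What has to be known there is how far each changing bond has come, and that needs a measure: by bond order is meant the Wiberg bond order in the IAO basis, at B3LYP-D3(BJ)/def2-SVP on the data set's geometries. In the ring of six atoms, C4-C5 stands at 37% of its change in bond order at the transition state of channel 2, and H7-N9 stands at 61% of its change in bond order. For the bonds that break there, C3-C4 stands at 57% of its change in bond order, and O7-H7 stands at 64% of its change in bond order. On average the four forming and breaking bonds stand at 55% of their change in bond order. Is C4-C5 the odd one among the four? At the transition state of channel 2, C4-C5 is less advanced than C3-C4, and O7-H7 is further along than C4-C5 at the transition state of channel 2.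

The ring of eight atoms needs the same questions. On the two bonds to H10, C4-H10 stands at 59% of its change in bond order at the transition state of channel 1, and C10-H10 stands at 69% of its change in bond order. What of C3-C4? C3-C4 stands at 67% of its change in bond order. The two bonds to H7 remain: O7-H7 stands at 28% of its change in bond order, and H7-N9 stands at 23% of its change in bond order. On average the several forming and breaking bonds stand at 49% of their change in bond order. Where do the bonds to H7 stand beside the rest? At the transition state of channel 1, O7-H7 is less advanced than C3-C4, and C4-H10 is further along than H7-N9 at the transition state of channel 1.

Set beside each other, where do the two saddle points lie? The transition state is central in both channels. How even are the changes in each? The synchronicity at the transition state of channel 2, 0.89, is larger than that at the transition state of channel 1, 0.76. And H7 itself, which both channels move from O7 to N9? The share of its change in bond order that O7-H7 has made at the transition state of channel 2, 64%, is larger than that at the transition state of channel 1, 28%. The share of its change in bond order that H7-N9 has made at the transition state of channel 2, 61%, is larger than that at the transition state of channel 1, 23%. Does the barrier go along with the share of its change that H7-N9 has made at the transition state? In this pair the lower barrier in electronic energy at B3LYP-D3/TZVP in the gas phase goes with the larger share of its change in bond order that H7-N9 has made at the transition state.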